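Student: Given `C/N=[C:7](/O)[CH2:4][C-:9]=[NH2+:2]>>C/N=[C:7](/O)[C:9]([NH2:2])=[CH2:4]`, what do two kinds of calculation give for the barrier of this step, and what do I allow for on a next step of its kind?

Tutor: C7-C9 has to form and C7-C4 has to break. In this step, as in every member of its class, a carbon-carbon bond forms, a carbon-carbon bond breaks, a carbon-carbon single bond becomes a double bond and a carbon-nitrogen double bond becomes a single bond; the members are steps that start from one molecule, all from a public data set and recomputed here. Membership goes by the changing bonds and by which of them share an atom, not by what else the molecule bears; the largest member has 10 non-hydrogen atoms.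

Start with the reactant, an open chain. C7 carries a hydroxyl group and a double bond to a nitrogen that bears a methyl group. C4 is a methylene that links C7 to C9. C9 carries the formal negative charge and a double bond to N2, and N2 carries two hydrogens and the formal positive charge. The two charges stand on neighbouring atoms, and the molecule as a whole is neutral. C7-C4 is lost and C7-C9 is the new bond, which gives C7 a new neighbour in the chain. C9-N2 drops to a single bond, and C9-C4 rises to a double bond. At the saddle point C4, C7 and C9 form a three-membered ring, and N2 lies outside it. What is new in the product is a terminal methylene at C4 and an amino group at N2, both on C9, which also bears C7; the two formal charges are gone.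

Counted from the minimum at the reactant end of the path: electronic energies, gas phase, geometries from B3LYP-D3(BJ)/def2-SVP throughout. Between B3LYP-D3(BJ)/def2-SVP and ωB97M-V/def2-TZVP this step's barrier moves by +3.9 kcal/mol: from 26.9 kcal/mol to 30.8 kcal/mol. For that change the class's median is +3.5 kcal/mol over 137 steps computed alike; eight of ten lie between +1.8 kcal/mol and +5.4 kcal/mol; this step lies inside that span. The barrier at B3LYP-D3(BJ)/def2-SVP with the class's median added came within 1.9 kcal/mol of the barrier at ωB97M-V/def2-TZVP in eight of ten or more of these steps: allow for as much on a next step of the class. Left as it stands, this step's 26.9 kcal/mol at B3LYP-D3(BJ)/def2-SVP lies 3.9 kcal/mol from its barrier at ωB97M-V/def2-TZVP; the sum with the median, 30.4 kcal/mol, is 0.4 kcal/mol off, within the allowance. This step belongs to the 137 steps counted.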